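Bonds to track, read off `COC(OC)[C:1]1=[C:3](C)[CH2:6][N:4]=[N:7][CH2:9]1>>COC(OC)[C:1]([C:3](C)=[CH2:6])=[CH2:9].[N:4]#[N:7]`: C6-N4 breaks and C9-N7 breaks. C6-C3 rises to a double bond, C1-C9 rises to a double bond, and C3-C1 drops to a single bond. N7-N4 is a double bond in the ring and a triple bond in dinitrogen. No pair of unconnected atoms ends up bonded, so this is a count of losses and changes of order, with no new connection to watch.

Now the ring itself. It has six atoms, in the order C1, C3, C6, N4, N7, C9. C1 carries the dimethoxymethyl group and C3 carries the methyl group. C6 is a methylene carbon between C3 and N4, and C9 is a methylene carbon between C1 and N7. The carbons C6, C3, C1 and C9 make a chain of four, and that chain is what remains of the ring when the two nitrogens have gone, with C6 and C9 as its methylene ends. Both substituents stay where they are.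

The step drawn here, read from left to right, is a retro-Diels-Alder loss of dinitrogen from a 3,6-dihydropyridazine to a diene.

The saddle point and the minima on both sides were optimised at B3LYP-D3(BJ)/def2-SVP. Each of the three other levels here is a single point on those geometries. Open questions for these notes: how high is the saddle point over the ring, how far does that number differ from level to level, and what separates the two sides at each level?

Barriers come next. Unless something else is named, an energy here is an electronic energy at B3LYP-D3(BJ)/def2-SVP in the gas phase, and a barrier is counted from the reactant at its lowest located minimum. For the ring going to the saddle point, the calculation gives a 12.3 kcal/mol barrier in electronic energy above the reactant at its lowest located minimum at B3LYP-D3(BJ)/def2-SVP in the gas phase. The first of the single-point levels gives a 14.6 kcal/mol barrier in electronic energy above the reactant at its lowest located minimum at M06-2X/def2-TZVP//B3LYP-D3(BJ)/def2-SVP in the gas phase. The second gives a 15.8 kcal/mol barrier in electronic energy above the reactant at its lowest located minimum at PBE0-D3(BJ)/def2-TZVP//B3LYP-D3(BJ)/def2-SVP in the gas phase. The third gives a 15.8 kcal/mol barrier in electronic energy above the reactant at its lowest located minimum at ωB97M-V/def2-TZVP//B3LYP-D3(BJ)/def2-SVP in the gas phase.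

Now the two sides, with the ring on the left and the diene plus dinitrogen on the right. Starting again from the optimised structures, the calculation has a -27.9 kcal/mol reaction energy in electronic energy between the separate, relaxed molecules of the two sides at B3LYP-D3(BJ)/def2-SVP in the gas phase. Next in the same order comes a -34.7 kcal/mol reaction energy in electronic energy between the separate, relaxed molecules of the two sides at M06-2X/def2-TZVP//B3LYP-D3(BJ)/def2-SVP in the gas phase. The second single-point level has a -24.0 kcal/mol reaction energy in electronic energy between the separate, relaxed molecules of the two sides at PBE0-D3(BJ)/def2-TZVP//B3LYP-D3(BJ)/def2-SVP in the gas phase. The third has a -33.3 kcal/mol reaction energy in electronic energy between the separate, relaxed molecules of the two sides at ωB97M-V/def2-TZVP//B3LYP-D3(BJ)/def2-SVP in the gas phase.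

Back to the barrier, this time as differences from the geometry's own level, with the levels in the same order as before. Taking the first, in electronic energy in the gas phase, the change from B3LYP-D3(BJ)/def2-SVP to M06-2X/def2-TZVP//B3LYP-D3(BJ)/def2-SVP raises the barrier, counted from the reactant at its lowest located minimum, by 2.3 kcal/mol. For the second, in electronic energy in the gas phase, the change from B3LYP-D3(BJ)/def2-SVP to PBE0-D3(BJ)/def2-TZVP//B3LYP-D3(BJ)/def2-SVP raises the barrier, counted from the reactant at its lowest located minimum, by 3.5 kcal/mol. For the third, in electronic energy in the gas phase, the change from B3LYP-D3(BJ)/def2-SVP to ωB97M-V/def2-TZVP//B3LYP-D3(BJ)/def2-SVP raises the barrier, counted from the reactant at its lowest located minimum, by 3.5 kcal/mol.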